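What does the step `C[N:9]([C:1](c1ccncc1)=[O:8])[SiH:3](C)C>>C/[N:9]=[C:1](\c1ccncc1)[O:8][SiH:3](C)C` do to its bonds, what barrier do two kinds of calculation give for it, and what does its class allow for on a next step?

N9 carries three groups as drawn: a methyl group, the silyl group through Si3, and the carbonyl carbon C1. C1 is double-bonded to O8 and carries the pyridine ring as its third substituent, so the reactant is a tertiary amide with silicon on its nitrogen. Si3 bears two methyl groups and one hydrogen. The step drawn here, read from left to right, is a 1,3-shift of a silyl group from nitrogen to oxygen.

The pyridine ring has six ring atoms, five carbons and one nitrogen, and it is joined to the carbonyl carbon through the ring carbon opposite that nitrogen. The bond Si3-N9 breaks and the new bond Si3-O8 forms, while silicon keeps its two methyl groups and its hydrogen. C1-O8 drops to a single bond, and N9-C1 rises to a double bond. The bond from C1 to the pyridine ring and the bond from N9 to its methyl group stay as drawn, and the ring takes no part in the bonds that change. The step adds no atom and removes none, so reactant and product are isomers. The product `C/[N:9]=[C:1](/[O:8][SiH:3](C)C)c1ccncc1` is a silyl imidate: what is new in it is the double bond N9-C1 and the silicon on O8, which is now singly bonded to C1, and N9 carries the methyl group and C1 alone.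

Electronic energies in the gas phase, barriers from the reactant at its lowest located minimum; both levels on geometries from B3LYP-D3(BJ)/def2-SVP. -1.4 kcal/mol: by so much this step's barrier moves from B3LYP-D3(BJ)/def2-SVP, 14.9 kcal/mol, to ωB97M-V/def2-TZVP, 13.5 kcal/mol. The 92 steps of its class computed alike show -2.1 kcal/mol in the median for that change, eight of ten between -3.6 kcal/mol and -1.5 kcal/mol: this step lies over the upper end of that span. Add the class's median to a barrier at B3LYP-D3(BJ)/def2-SVP: in eight of ten or more of these steps the sum lay within 1.5 kcal/mol of the barrier at ωB97M-V/def2-TZVP; on a next step of the class allow for as much. For this step the sum is 12.8 kcal/mol and the barrier at ωB97M-V/def2-TZVP 13.5 kcal/mol: 0.7 kcal/mol apart, within the allowance; the allowance is the longer of the span's two sides, so a step beyond the span's nearer end can still lie within the allowance; with nothing added the two barriers lie 1.4 kcal/mol apart; this step is one of the 92 steps counted.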